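How high is the barrier for this step? I start from the drawing. `[Rh+2:4]<-1<-2<-3<-4(<-[cH]5[cH]1[cH-]4[cH]2[cH]35)(<-[n:2]1c(-c2ccnc[cH:5]2)nnc2ccnc(c12)C)[O:3]C(C)=[O:6]>>[Rh+2:4]1<-2<-3<-4<-5(<-[O:3]=C(C)[OH:6])(<-[n:2]6c(nnc7ccnc(c67)C)-c6ccnc[c:5]61)<-[cH]1[cH]2[cH]3[cH]5[cH-]41` The step is a metalation of an aromatic carbon by rhodium, with the proton passed to a bound carboxylate. At the start Rh4 carries cyclopentadienyl and acetate. N2 of the fused pyridotriazine sits on Rh4 as well, and the pyridine ring bearing C5 hangs from the carbon beside N2. O6 is the unattached carbonyl oxygen of the acetate. By the drawing, Rh4-C5 and H5-O6 form, and C5-H5 breaks. At the start C5 is within reach of Rh4, a contact that is not drawn. Energies and coordinates come from OrbMol v2, a neural network potential. The whole is a singly charged cation, taken without a counterion. Opening the carboxylate chelate comes before this step and is not in the barrier.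

The forecaster had the drawing, the type of step and a note on the start, and no number. It reasoned that the ring already touched the metal, so the price of bringing it there was largely paid and mainly the transfer of H5 remained. It thought the electron-poor pyridine ring made H5 acidic and promised a strong bond from rhodium to the aryl carbon. Against that it set the weak basicity of an acetate oxygen bound to a cation, and the methyl group near N2, which crowded the chelate and might resist planarisation. It settled on a moderate barrier. It judged the energy change slightly downhill, with the new rhodium-carbon bond and the acetic acid roughly offsetting the loss of the anionic oxygen donor, the acid being held only through its neutral carbonyl oxygen O3. It pictured a fairly central saddle point, with Rh4-C5 already near its final length, C5-H5 clearly stretched and H5 shared with O6.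

Now the calculation. I take the bonds first. At the top Rh4-C5 comes to 2.19 Å; it is 2.43 Å at the outset and 2.01 Å at the finish. C5-H5 is 1.09 Å at the outset and 1.25 Å at the top. H5-O6 is 1.40 Å at the top and 0.98 Å at the finish. At the top Rh4-N2 reads 2.19 Å; it is 2.18 Å at the outset and 2.16 Å at the finish. Rh4-O3 is 2.02 Å at the outset, 2.06 Å at the top and 2.14 Å at the finish. Then I take the angles. The angle C5-H5-O6 measures 173° at the top. The angle N2-Rh4-C5 is 77° at the top and 79° at the finish. The angle O3-Rh4-C5 measures 96° at the top. I hold the forecast against this geometry. The forecast of 2.19 Å for Rh4-C5 in the transition state met the computed value. On C5-H5 in the transition structure the forecaster offered 1.32 Å, which is 0.07 Å too long. Now I turn to the energies. OrbMol v2 aims to copy ωB97M-V/def2-TZVPD, and a small network taught at that level on like steps corrected the electronic energies. Zero-point energy is left out of the electronic energies, and a hydrogen moves in this step. Counting starts at the first minimum, with gas-phase electronic energy. The step has a 6.1 kcal/mol barrier. A single starting conformer underlies the barrier. The forecast of 10.0 kcal/mol for the barrier ended up 3.9 kcal/mol too high. The second minimum sits 16.5 kcal/mol below the first. The guess for end minus start, -3.0 kcal/mol, lay 13.5 kcal/mol too high. Just this one step of the cycle was calculated.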